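`CS(=O)(=O)[CH-:6][N+:8](C)(C)[CH2:5][CH:9]=[CH2:4]>>CS(=O)(=O)[C@H:6]([CH2:4][CH:9]=[CH2:5])[N:8](C)C`

As drawn, an ammonium nitrogen with two methyl groups holds an allyl group and a carbanion carbon that also bears a methylsulfonyl group. In the product the allyl group sits on that carbon through its other end, and the nitrogen is a neutral amine. C4-C6 forms and C5-N8 breaks. Of the bond between the allyl methylene and the ammonium nitrogen and the bond between the terminal alkene carbon and the carbanion carbon, which has come furthest at the transition state?

Reactant end of the path, transition state, product end: in that order, the Wiberg orders (IAO basis, at B3LYP-D3(BJ)/def2-SVP) of the bonds that change: C4-C6 0.01, 0.17, 0.98; C5-N8 0.89, 0.56, 0.00; C9-C5 1.04, 1.23, 1.97; C4-C9 1.95, 1.73, 1.02.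

C5-N8 ties the allyl methylene to the ammonium nitrogen, and C4-C6 joins the terminal alkene carbon to the carbanion carbon; at the transition state C5-N8, which breaks, has gone through 37% of its change in bond order, the most among the bonds that form or break, and C4-C6, which forms, through 17%, the least.

A synchronicity of 1 would mean that the bonds that form or break (C4-C6 and C5-N8) have all gone through the same share of their change in bond order at the transition state; it is 0.63, and the bonds that only change their order are not counted in it.

C5-N8 makes up 92% of the stretching of the two forming and breaking bonds in the transition state's imaginary mode (308i cm-1): the largest share.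

Atom by atom, the IAO charge, at B3LYP-D3(BJ)/def2-SVP, in e at the reactant end of the path, the transition state, the product end: C4 -0.23, -0.25, -0.25; C9 -0.15, -0.18, -0.11; C5 -0.15, -0.20, -0.29; N8 0.09, 0.03, -0.21; C6 -0.71, -0.58, -0.14.

C6 is the carbon drawn with the formal negative charge, placed between the sulfonyl sulfur and the ammonium nitrogen; among the labelled atoms C6 has become more positive by 0.13 e on the way to the transition state, more than any other.

The larger part of the shift in charge on the labelled atoms takes place after the transition state.

For the passage of the allyl group from nitrogen N8 to carbon C6, the calculation finds a 15.6 kcal/mol barrier in electronic energy above the reactant at its lowest located minimum at ωB97M-V/def2-TZVP//B3LYP-D3(BJ)/def2-SVP in the gas phase.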